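Notes to self on the acetyl shift in `CC(=O)OC(O)=C=N`. What the forecaster could see: the two drawn structures, the list of bonds that change, the method and the medium. What it could not see: any energy, any length, any bond order of the calculation.

The structures first. In the labelled form `C[C:7](=O)[O:9][C:8](O)=[C:6]=N` the acetyl carbon C7 hangs on O9. O9 is bonded to C8, which also carries a hydroxyl group. C8 is double-bonded to C6, and C6 is double-bonded to nitrogen. In the product `[H]/N=[C:6](/[C:7](C)=O)[C:8](O)=[O:9]` the acetyl group sits on C6. So C6-C7 forms and C7-O9 breaks. As drawn, C8-O9 rises to a double bond and C8-C6 drops to a single bond. The four atoms C7, O9, C8 and C6 make up the ring of the transition state.

Now the forecast. The forecaster reasoned that the reaction should release plenty of energy, since a cumulated unit would give way to ordinary double bonds and an enol ester would become a carboxylic acid. The forecaster argued that such a driving force should keep the transition state from being late. The forecaster thought that a ring of four atoms would hold the two partial bonds at awkward angles, and that this should cost energy. The forecaster held that C6 would attack C7 readily and that O9 would be helped on its way out by its growing double bond to C8, so that the barrier should stay within bounds. For the geometry it expected a long C6-C7 contact and a clearly stretched C7-O9 bond. The forecaster pictured making and breaking as both roughly midway, and its guess for the position of the transition state was central.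

Then the calculation, geometry before energy. At the saddle point it gives lengths of 2.18 Å for C6-C7 and 1.72 Å for C7-O9 at the transition state. For reference, the acyl-oxygen bond starts from a C7-O9 distance of 1.36 Å at the reactant end of the path, and the new carbon-carbon bond ends at a C6-C7 distance of 1.52 Å at the product end of the path.

A convention before the electronic side: by bond order is meant the Wiberg bond order in the IAO basis, by charge the IAO charge, at B3LYP-D3(BJ)/def2-SVP. The calculation gives a C6-C7 bond order of 0.27 at the transition state and a C7-O9 bond order of 0.50. Counted as progress, C6-C7 stands at 27% of its change in bond order, and C7-O9 stands at 53% of its change in bond order. As an average, the two forming and breaking bonds have made 40% of their change in bond order on average. The two bonds on the other side of the ring show a C8-O9 bond order of 1.24 and a C8-C6 bond order of 1.29. The calculation also gives a synchronicity of 0.68 at the transition state. On the shape of the path, the path runs in two stages through a single transition state, with no minimum between them.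

Charges, for the attack picture. C6 carries a charge of 0.13 e on C6 at the reactant end of the path and then a charge of -0.03 e on C6 at the transition state. O9 carries a charge of -0.33 e on O9 at the reactant end of the path and then a charge of -0.44 e on O9 at the transition state.

Energies now, with the convention stated once: barriers are counted from the minimum at the reactant end of the path; unless something else is named they are given in electronic energy, in the gas phase, at ωB97M-V/def2-TZVP//B3LYP-D3(BJ)/def2-SVP. The calculation gives a barrier of 41.2 kcal/mol in electronic energy above the minimum at the reactant end of the path at ωB97M-V/def2-TZVP//B3LYP-D3(BJ)/def2-SVP in the gas phase. For the spread between methods, on this one geometry the barrier in electronic energy above the minimum at the reactant end of the path in the gas phase comes to 39.2 kcal/mol at B3LYP-D3(BJ)/def2-SVP, 44.5 kcal/mol at M06-2X/def2-TZVP and 41.2 kcal/mol at ωB97M-V/def2-TZVP. For the whole step it gives a reaction energy of -30.7 kcal/mol in electronic energy between the minima at the two ends of the path at ωB97M-V/def2-TZVP//B3LYP-D3(BJ)/def2-SVP in the gas phase.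

Verdicts, item by item. On the forming bond: the blind forecast of 2.05 Å for C6-C7 at the transition state came out 0.13 Å too short, which counts as a hit. On the breaking bond: the forecast of 1.85 Å for C7-O9 came out 0.13 Å too long, which counts as a hit. On where the saddle point lies along the path: the blind forecast that the transition state would be central does not hold: this is an early transition state. On the height: the blind forecast of 32.0 kcal/mol for the barrier in electronic energy above the minimum at the reactant end of the path at ωB97M-V/def2-TZVP//B3LYP-D3(BJ)/def2-SVP in the gas phase came out 9.2 kcal/mol too low.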